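What do people mean by "the barrier" of this step, when I keep seeing several numbers for it?

Start with the drawing, `CCC(=O)[N-:1][N+:3](C)=[CH2:7].CO[C:6]#[C:8]C>>CCC(=O)[N:1]1[N:3](C)[CH2:7][C:6](OC)=[C:8]1C`, and read the groups around the reacting atoms. N1 carries the negative charge and a carbonyl group with an ethyl chain. Its neighbour N3 carries the positive charge, a methyl group and the methylene end C7. In the alkyne, C6 bears a methoxy group and C8 bears a methyl group. Two bonds form, C7-C6 and N1-C8. C7-N3 drops to a single bond, and C6-C8 goes from a triple to a double bond as drawn. The product holds a five-membered ring with the two nitrogen atoms as neighbours.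

The step drawn here, read from left to right, is a 1,3-dipolar cycloaddition of an azomethine imine to an alkyne.

Two questions stand open. How high is the climb from the two molecules to the saddle point? And how far does that height move when we change what we count, the method or the surroundings?

To name a height we need a convention: unless something else is named, barriers are counted from the separated molecules and given in electronic energy, in the gas phase, at ωB97M-V/def2-TZVP//B3LYP-D3(BJ)/def2-SVP. In that convention the calculation finds a barrier that comes to 14.5 kcal/mol above the separated molecules, in electronic energy at ωB97M-V/def2-TZVP//B3LYP-D3(BJ)/def2-SVP in the gas phase.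

Now walk through the kinds of energy, starting from that bare electronic value. Zero-point energy comes in next, and the step then has a barrier that comes to 15.7 kcal/mol above the separated molecules, in electronic energy with zero-point energy at ωB97M-V/def2-TZVP//B3LYP-D3(BJ)/def2-SVP in the gas phase. Moving on to enthalpy, we meet a barrier that comes to 15.1 kcal/mol above the separated molecules, in enthalpy at ωB97M-V/def2-TZVP//B3LYP-D3(BJ)/def2-SVP in the gas phase. Free energy is the next kind, and for it the step shows a barrier that comes to 29.8 kcal/mol above the separated molecules, in free energy (harmonic, 1 atm) at ωB97M-V/def2-TZVP//B3LYP-D3(BJ)/def2-SVP in the gas phase. A separate treatment of the low modes brings us to a barrier that comes to 29.7 kcal/mol above the separated molecules, in free energy (low modes after Grimme, 1 atm) at ωB97M-V/def2-TZVP//B3LYP-D3(BJ)/def2-SVP in the gas phase.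

A standard state is the reference concentration at which every dissolved species is counted when its free energy is quoted. With that reference the harmonic treatment comes out as a barrier that comes to 28.0 kcal/mol above the separated molecules, in free energy (harmonic, 1 M) at ωB97M-V/def2-TZVP//B3LYP-D3(BJ)/def2-SVP in the gas phase. The separate treatment of the low modes then leaves a barrier that comes to 27.8 kcal/mol above the separated molecules, in free energy (low modes after Grimme, 1 M) at ωB97M-V/def2-TZVP//B3LYP-D3(BJ)/def2-SVP in the gas phase.

Next, return to the electronic energy and hold the geometries fixed while the method changes. Level after level on the same structures (the saddle point and the minima on both sides, from B3LYP-D3(BJ)/def2-SVP), the barrier in electronic energy above the separated molecules in the gas phase reads 9.3 kcal/mol at B3LYP-D3(BJ)/def2-SVP, 8.3 kcal/mol at B3LYP-D3(BJ)/6-31G(d), 13.7 kcal/mol at M06-2X/6-311+G(d,p), 15.7 kcal/mol at M06-2X/def2-TZVP and 14.5 kcal/mol at ωB97M-V/def2-TZVP. Each result can be set against the level that made the geometries. On that comparison, going from B3LYP-D3(BJ)/def2-SVP to B3LYP-D3(BJ)/6-31G(d)//B3LYP-D3(BJ)/def2-SVP, in electronic energy in the gas phase, moves the barrier, counted from the separated molecules, by 1.0 kcal/mol: the two values count as about the same. Likewise, going from B3LYP-D3(BJ)/def2-SVP to M06-2X/6-311+G(d,p)//B3LYP-D3(BJ)/def2-SVP, in electronic energy in the gas phase, raises the barrier, counted from the separated molecules, by 4.4 kcal/mol. The last comparison is this one: going from B3LYP-D3(BJ)/def2-SVP to M06-2X/def2-TZVP//B3LYP-D3(BJ)/def2-SVP, in electronic energy in the gas phase, raises the barrier, counted from the separated molecules, by 6.4 kcal/mol.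

Finally, surround the molecules with a continuum. Two models of one solvent come first: the barrier, counted from the separated molecules, rises by 2.8 kcal/mol on the way from the gas phase into a conductor-like polarizable continuum model of acetonitrile, at B3LYP-D3(BJ)/def2-SVP, in electronic energy, and the barrier, counted from the separated molecules, rises by 2.2 kcal/mol on the way from the gas phase into the SMD (solvation model based on density) continuum model of acetonitrile, at B3LYP-D3(BJ)/def2-SVP, in electronic energy. The second solvent has its two models as well: the barrier, counted from the separated molecules, rises by 1.5 kcal/mol on the way from the gas phase into a conductor-like polarizable continuum model of toluene, at B3LYP-D3(BJ)/def2-SVP, in electronic energy, and the barrier, counted from the separated molecules, rises by 1.1 kcal/mol on the way from the gas phase into the SMD (solvation model based on density) continuum model of toluene, at B3LYP-D3(BJ)/def2-SVP, in electronic energy.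

What remains is where the step leads, the ring of `CCC(=O)N1C(C)=C(OC)CN1C`. The step shows a reaction energy of -59.5 kcal/mol between the minima at the two ends of the path, in electronic energy at ωB97M-V/def2-TZVP//B3LYP-D3(BJ)/def2-SVP in the gas phase. The path also has a reaction energy of -57.7 kcal/mol between the minima at the two ends of the path, in electronic energy at B3LYP-D3(BJ)/def2-SVP in the gas phase.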